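`c1ccc(C[S@:7]([S:6][CH3:9])=[O:1])cc1`

The bonds of this step change in a ring of five reacting atoms at the saddle point, H9, O1, S7, S6 and C9, and the reaction as drawn is `c1ccc(C[S@:7]([S:6][CH3:9])=[O:1])cc1>>[CH2:9]=[S:6].c1ccc(C[S:7][OH:1])cc1`. As drawn, from left to right, this step is a syn elimination of a thiosulfinate over five centres, giving a thiocarbonyl compound and a sulfenic acid. The reactant `[CH3:9][S:6][S@:7](=[O:1])Cc1ccccc1` holds two sulfur atoms joined by the S6-S7 bond. S7 is the sulfinyl sulfur: it carries O1 through a double bond, a benzyl group through its methylene carbon, and S6, and the drawing fixes its configuration. S6 is divalent and is also bonded to C9, the carbon of a methyl group, which bears H9 and two further hydrogens. In this step the H9-C9 bond breaks, the S6-S7 bond breaks, and the new H9-O1 bond forms. C9-S6 rises to a double bond, and S7-O1 drops to a single bond. One product, `[CH2:9]=[S:6]`, is thioformaldehyde, in which a methylene end is doubly bonded to S6, and C9 is the sole neighbour of S6. The other, `[OH:1][S:7]Cc1ccccc1`, is the sulfenic acid, in which O1 bears the former H9 and S7 is divalent. In this class one molecule passes through the saddle point; level, geometries and harmonic frequencies: B3LYP-D3(BJ)/def2-SVP, gas phase; both barriers count from the reactant at its lowest located minimum. To the electronic barrier is added the change in zero-point energy, the energy that a molecule's vibrations keep even at absolute zero. The correction of -3.3 kcal/mol carries this step's electronic barrier, 18.9 kcal/mol, to the barrier with zero-point energy, 15.6 kcal/mol. Over 96 counted steps of the class: a median correction of -3.5 kcal/mol, -3.9 kcal/mol to -3.3 kcal/mol for four in five; this step's correction lies at the upper end of that range. With only the electronic barrier of a further step in hand: take off 3.5 kcal/mol, keep 0.4 kcal/mol as margin; at least four of five counted steps lay inside. On this step the rule predicts 15.4 kcal/mol, the calculation finds 15.6 kcal/mol, 0.2 kcal/mol away, inside the margin. A basis as small as def2-SVP describes oxidised sulfur poorly. B3LYP-D3(BJ)/def2-SVP puts this step's electronic barrier too low: on the same geometries ωB97M-V/def2-TZVP gives 29.8 kcal/mol.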